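`c1ccc(C[C:1](=[O:4])[N-:3][N+:8]#[C:2]c2ccccc2)cc1`

Question: in the step drawn here, which bonds are new on the product side, which are gone, and what stands at the atoms that react?

A benzyl group sits on C1, the carbonyl carbon, which is double-bonded to O4 and single-bonded to N3. N3 bears a formal negative charge and is bonded to N8, which bears a formal positive charge. N8 is joined by a triple bond to C2, and C2 carries a phenyl group. The reaction as drawn is `c1ccc(C[C:1](=[O:4])[N-:3][N+:8]#[C:2]c2ccccc2)cc1>>c1ccc(C[c:1]2[o:4][c:2](-c3ccccc3)[n:8][n:3]2)cc1`. As drawn, from left to right, this step is a ring closure of an N-acyl nitrile imine to a 1,3,4-oxadiazole.

The molecule on the left is an open chain with O4 at one end and C2 at the other, neutral overall, its two opposite formal charges standing on neighbouring nitrogens. The molecule on the right is a neutral five-membered ring with no formal charges, built from one oxygen, two carbons and two nitrogens. The new bond is C2-O4, which forms between the two ends of the chain. O4 now stands between C1 and C2 as the ring oxygen, and the carbonyl group is gone. C2 has three neighbours on the product side: O4, N8 and the phenyl group. Written with localised bonds, the ring shows three further changes. C1-O4 drops to a single bond. N3-C1 rises to a double bond. C2-N8 loses its triple bond and is a double bond in the ring. N3 and N8 are ring neighbours, and neither bears a charge on the product side.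

By reaction energy is meant the difference between the reactant and the product, each at its lowest located minimum; all energies are electronic energies in the gas phase; one set of geometries, optimised at B3LYP-D3(BJ)/def2-SVP, serves both levels. For this step the calculation gives a reaction energy of -31.2 kcal/mol at B3LYP/def2-SVP and of -32.2 kcal/mol at B3LYP-D3(BJ)/def2-SVP: a shift of -1.0 kcal/mol. Over 134 counted steps of this class, the shift has a median of -0.9 kcal/mol, eight of ten from -1.0 kcal/mol to -0.5 kcal/mol; among those counted, this step lies at the lower end of that span. For a further step in this class, the estimate of the reaction energy at B3LYP-D3(BJ)/def2-SVP is the value at B3LYP/def2-SVP less 0.9 kcal/mol, usually to within 0.4 kcal/mol, that span's farthest reach from its median; what the margin covers is the shift's spread among the counted steps, not the error of either level. On this step: -31.2 kcal/mol less 0.9 kcal/mol gives -32.1 kcal/mol; the value computed at B3LYP-D3(BJ)/def2-SVP is -32.2 kcal/mol, a gap of 0.1 kcal/mol, inside the margin.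

How often such an estimate holds was counted on some computed cases of the class; for further cases it may hold less often.

This step's reaction energy is better taken from ωB97M-V/def2-TZVP, which on the same geometries gives -41.3 kcal/mol.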